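Bonds to make and break, read off `C[C:7](=[O:2])[N:8](C)[SiH2:3]C(F)F>>C/[C:7]([O:2][SiH2:3]C(F)F)=[N:8]\C`: Si3-O2 is the new bond, and Si3-N8 is lost. As drawn, from left to right, this step is a 1,3-shift of a silyl group from nitrogen to oxygen. Left side, for my notes: an amide. C7 holds a methyl group, a double bond to O2 and a single bond to N8. N8 holds a methyl group as well as C7 and Si3, and it has no hydrogen. Si3 carries two hydrogens and a difluoromethyl group, whose carbon holds both fluorines and one hydrogen. Right side: a silyl imidate, neutral like the amide, with formal charges on neither molecule. N8-C7 rises to a double bond, and C7-O2 drops to a single bond. O2 ends up with two single bonds, one to C7 and one to Si3, while N8 ends up bonded to its methyl group and C7. By reaction energy is meant the difference between the reactant and the product, each at its lowest located minimum; all energies are electronic energies in the gas phase; the two levels differ in how the energy is computed, not in the structures: the geometries are those of B3LYP-D3(BJ)/def2-SVP. For this step the calculation gives a reaction energy of 6.7 kcal/mol at B3LYP-D3(BJ)/def2-SVP and of 4.9 kcal/mol at B3LYP-D3(BJ)/def2-TZVP, a shift of -1.8 kcal/mol. In this class, with 198 steps counted, the shift has its median at -1.7 kcal/mol; -2.3 kcal/mol to -1.5 kcal/mol holds eight of ten; among those counted, this step lies inside that span. For a further step in this class, take 1.7 kcal/mol off the value at B3LYP-D3(BJ)/def2-SVP, and the result estimates that step's reaction energy at B3LYP-D3(BJ)/def2-TZVP, with a margin of 0.6 kcal/mol, as far as that span reaches from the median; it is the shift's spread that the margin measures: how near either level comes to the true value is another matter. Worked on this step, 6.7 kcal/mol less 1.7 kcal/mol makes 5.0 kcal/mol, against 4.9 kcal/mol at B3LYP-D3(BJ)/def2-TZVP, a gap of 0.1 kcal/mol, inside the margin.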